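Exam question: in the step `C1CCC([C:7]([O:6][CH2:3][C:4]#[CH:9])=[CH2:1])C1>>C1CCC([C:7](=[O:6])[CH2:1][CH:9]=[C:4]=[CH2:3])C1`, which bonds change, how high is the barrier, and what does the transition state look like?

The forecaster pictured the six atoms C1, C7, O6, C3, C4 and C9 reorganizing through one cyclic transition state.

The answer starts from the drawings. The reactant `[CH:9]#[C:4][CH2:3][O:6][C:7](=[CH2:1])C1CCCC1` is an ether in which O6 links C7 to C3. C7 carries the cyclopentyl group and the methylene end C1, and C3 is joined to the alkyne carbon C4, whose triple bond runs to the terminal carbon C9. The product `[CH2:3]=[C:4]=[CH:9][CH2:1][C:7](=[O:6])C1CCCC1` is a ketone: C7 is bonded to O6 and to C1, and C9, C4 and C3 stand in a row as an allene. Reading one side against the other, C1-C9 forms and O6-C3 breaks. C7-O6 rises to a double bond, and C1-C7 drops to a single bond. C3-C4 rises to a double bond, and C4-C9 drops from a triple bond to a double bond.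

The step drawn here, read from left to right, is a propargyl Claisen-type [3,3]-sigmatropic rearrangement to an allene.

The forecaster reasoned that the barrier would be set mainly by the cost of partly breaking the carbon-oxygen bond while the new carbon-carbon bond was still weak. The forecaster argued that the terminal alkyne carbon would have to bend out of line to reach C1 and that this should add to the cost. The forecaster assumed that the cyclopentyl group would mildly ease the growing positive character at C7. The forecaster expected this group to keep the barrier from going higher. The transition state should be loose and somewhat asymmetric. The forecaster pictured O6-C3 as clearly stretched and C1-C9 as still long. The forecaster reasoned that bond breaking would be moderately advanced and that bond formation would be incomplete. The forecaster judged that the step should be downhill, and it concluded that the transition state would be central rather than late.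

Now the calculation, beginning with the height of the climb. What follows is free energy (harmonic, 1 M) at ωB97M-V/def2-TZVP on geometries from B3LYP-D3(BJ)/def2-SVP in the gas phase wherever nothing else is named, with each barrier counted from the reactant at its lowest located minimum. From the reactant to the transition state, the calculation gives a barrier in free energy (harmonic, 1 M) above the reactant at its lowest located minimum at ωB97M-V/def2-TZVP//B3LYP-D3(BJ)/def2-SVP in the gas phase that comes to 29.1 kcal/mol. The blind forecast of 30.0 kcal/mol for the barrier in free energy (harmonic, 1 M) above the reactant at its lowest located minimum at ωB97M-V/def2-TZVP//B3LYP-D3(BJ)/def2-SVP in the gas phase was 0.9 kcal/mol too high, which counts as a hit.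

Which way does the step run in energy? For the product `C=C=CCC(=O)C1CCCC1`, the computed value is a reaction energy of -25.9 kcal/mol in free energy (harmonic, 1 M) between the separate, relaxed molecules of the two sides at ωB97M-V/def2-TZVP//B3LYP-D3(BJ)/def2-SVP in the gas phase.

What lies between the two ends? The path has a single stage, and the transition state has a single imaginary frequency of 497i cm-1.

The two bonds drawn as forming and breaking come next, each taken on its own. For the forming bond, the optimised structure places C1-C9 at 2.07 Å at the transition state, with C1-C9 at 1.52 Å at the product end of the path to come. The blind forecast of 2.25 Å for C1-C9 at the transition state was 0.18 Å too long.

For the breaking bond, the path sets out from O6-C3 at 1.41 Å at the reactant end of the path and reaches O6-C3 at 1.67 Å at the transition state. The forecast of 1.95 Å for O6-C3 was 0.28 Å too long.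

The motion over the top of the barrier divides between these two bonds. C1-C9 makes up 60% of the stretching of the two forming and breaking bonds in the imaginary mode, while O6-C3 makes up 40% of the stretching of the two forming and breaking bonds in the imaginary mode.

Lengths are one measure of a bond, and electron counts are a second. The charges are IAO charges and the bond orders are of Wiberg's kind, in the IAO basis, at B3LYP-D3(BJ)/def2-SVP. The two bonds in question show a C1-C9 bond order of 0.41 at the transition state and an O6-C3 bond order of 0.63. On the side of the new double bonds stand a C7-O6 bond order of 1.27 and a C3-C4 bond order of 1.29. The old multiple bonds show a C1-C7 bond order of 1.46 and a C4-C9 bond order of 2.40.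

The charges are best read in pairs, each atom beside its own starting value. At one end of the breaking bond stands O6 with a charge of -0.33 e at the reactant end of the path, alongside O6 with a charge of -0.39 e at the transition state. At its other end stands C3 with a charge of -0.05 e at the reactant end of the path, alongside C3 with a charge of -0.09 e at the transition state. At the forming bond the path has C1 with a charge of -0.40 e at the reactant end of the path, alongside C1 with a charge of -0.32 e at the transition state. The partner carbon shows C9 with a charge of -0.21 e at the reactant end of the path, alongside C9 with a charge of -0.17 e at the transition state.

The last question is where the transition state stands on the way from reactant to product. C1-C9 has covered 41% of the way to its product bond order, and O6-C3 has covered 33% of the way to its product bond order. On average the two forming and breaking bonds stand at 37% of their change in bond order. The blind forecast that the transition state would be central does not hold: this is an early transition state.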